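`CC[C-:1]([CH:5]=[CH2:8])[N+:9]#[C:4]C`

A methyl group sits on C4 and two hydrogens on C8, the two atoms that react in `CC[C-:1]([CH:5]=[CH2:8])[N+:9]#[C:4]C>>CC[C:1]1=[CH:5][CH2:8][C:4](C)=[N:9]1`. The step drawn here, read from left to right, is a 1,5-electrocyclisation of a C-vinyl nitrile ylide. The reactant `[CH2:8]=[CH:5][C-:1](CC)[N+:9]#[C:4]C` is an open chain. Its C1 carries the formal negative charge and bears an ethyl group, the vinyl group made of C5 and C8, and N9. N9 carries the formal positive charge and is joined to C4 by a triple bond. The product `CC[C:1]1=[CH:5][CH2:8][C:4](C)=[N:9]1` is a neutral five-membered ring of C1, C5, C8, C4 and N9. Its one new bond is C4-C8, and no drawn bond is gone. C1-C5 rises to a double bond, and C5-C8 drops to a single bond. N9 and C4 are joined by a double bond in the ring, and C8 is a methylene group between C5 and C4. Each reaction energy is taken between the reactant and the product, each at its lowest located minimum; only the level of the energy changes: the geometries are those of B3LYP-D3(BJ)/def2-SVP; the energies are electronic, in the gas phase. At B3LYP-D3(BJ)/def2-SVP this step's reaction energy is -42.4 kcal/mol; at B3LYP-D3(BJ)/def2-TZVP it is -41.5 kcal/mol, a shift of +0.9 kcal/mol. Within the class, over 99 counted steps, the shift has its median at +1.2 kcal/mol; +0.6 kcal/mol to +1.9 kcal/mol holds eight of ten; this step is among those counted and lies inside that span. Given a further step of the class, its reaction energy at B3LYP-D3(BJ)/def2-SVP plus 1.2 kcal/mol stands for the one at B3LYP-D3(BJ)/def2-TZVP, with a margin of 0.7 kcal/mol (how far the span above reaches from its median); the margin is on the shift between the two levels alone, not on how accurate either level is. Worked on this step, -42.4 kcal/mol plus 1.2 kcal/mol makes -41.2 kcal/mol; at B3LYP-D3(BJ)/def2-TZVP the calculation gives -41.5 kcal/mol, a gap of 0.3 kcal/mol, inside the margin. With the geometries unchanged, a better level, ωB97M-V/def2-TZVP, gives this step a reaction energy of -51.8 kcal/mol.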